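How high is the barrier of this step? I turn to the drawing.

`[Pd+:5]([c:4]1c(C(N2CC(Nc3c4ccccc4[nH]c(=O)c3)C2)=O)cnn1C)(<-[P:1](C(C)(C)C)(C(C)(C)C)C(C)(C)C)<-[OH:2][B-:6]([c:3]1ccc(cc1)F)(O)O>>[Pd:5]([c:3]1ccc(F)cc1)(<-[P:1](C(C)(C)C)(C(C)(C)C)C(C)(C)C)(<-[OH:2][B:6](O)O)[c:4]1n(C)ncc1C(=O)N1CC(C1)Nc1c2c(cccc2)[nH]c(c1)=O`

The step is the transmetalation of an aryl boronate to palladium.

I read the start first. Pd5 carries a positive charge and holds P1, O2 and C4. P1 belongs to tri-tert-butylphosphine. C4 sits in a pyrazole ring with a methyl group on one nitrogen. The neighbouring ring carbon bears a carbonyl group, and the amide nitrogen behind it lies in an azetidine ring. The opposite carbon of that ring holds an amine nitrogen joined to a quinolinone.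

Geometries and energies were obtained with OrbMol v2, a neural network potential.

B6 carries a negative charge. It holds O2, two hydroxyl groups and a fluorophenyl ring through C3. O2 links boron to palladium.

Which group moves? C3 leaves B6 for Pd5. At the end both charges are gone, and boric acid stays on Pd5 through O2.

The drawing leaves questions open. Where does C3 stand at the start? C3 already touches Pd5 at the start, though the drawing shows no bond between the two. How do the groups sit around the metal? Around Pd5, C3 faces P1 and O2 faces C4 at the transition state.

How far has the transfer gone at the saddle point? Pd5-C3 is 2.15 Å at the saddle point, against 2.35 Å before the step and 2.02 Å after the step. Before the step C3-B6 is 1.65 Å, at the transition state 1.96 Å. At the saddle point the sum of the three oxygen-boron-oxygen angles at B6 comes to 340°; it is 329° before the step and 360° after the step. B6-O2 is 1.54 Å before the step, 1.48 Å at the saddle and 1.40 Å after the step.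

What happens to the other bonds on palladium? Pd5-O2 passes from 2.12 Å before the step to 2.15 Å at the transition state. Pd5-C4 stays at 1.96 Å throughout. At the saddle point the angle C4-Pd5-C3 comes to 86°; it is 97° before the step and 80° after the step.

The potential was trained to match ωB97M-V in def2-TZVPD.

Now I turn to the energies.

Energies are gas-phase electronic energy, measured from the first minimum, unless said otherwise.

This step has a barrier of 9.6 kcal/mol in electronic energy.

One starting conformer underlies the barrier.

I also read a free energy barrier of 8.4 kcal/mol at 298 K (low modes treated after Grimme). Starting from the end, I find a return barrier of 16.3 kcal/mol in electronic energy. The second minimum sits 6.7 kcal/mol below the first in electronic energy. In free energy at 298 K the end lies at -8.6 kcal/mol against the start.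

Just this step of the cycle was computed.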